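`COC(=O)O[C:1](=[CH2:8])[CH2:5][S:4][C:9]#[N:2]`

N2-C8 has to form and S4-C5 has to break in `COC(=O)O[C:1](=[CH2:8])[CH2:5][S:4][C:9]#[N:2]>>COC(=O)O[C:1]([CH2:8][N:2]=[C:9]=[S:4])=[CH2:5]`. As drawn, from left to right, this step is a [3,3]-sigmatropic rearrangement of an allylic cyanate or thiocyanate to an isocyanate or isothiocyanate. The reactant is a carbonate with a methoxy group on one side and, on the other, an oxygen joined to C1. C1 is an alkene carbon: it carries that oxygen, a double bond to the methylene carbon C8 and a single bond to the methylene carbon C5. C5 holds the thiocyanate group through S4, and S4 is joined to C9, which has a triple bond to N2. C9 carries no hydrogen, while C5 and C8 carry two each. The product is the isothiocyanate, with the chain C8, N2, C9, S4 ending at S4. C1-C8 drops to a single bond, and C5-C1 rises to a double bond, which makes C5 the alkene end. C9-S4 rises to a double bond, and N2-C9 changes from a triple bond to a double bond. At the saddle point the reacting atoms form a ring of six atoms. Every structure stays as optimised in the gas phase; a solvent model changes the energy alone; the barriers told here are electronic energies, all at B3LYP-D3(BJ)/def2-SVP; every barrier is taken from the reactant at its lowest located minimum. For this step the calculation gives a barrier of 22.0 kcal/mol in a conductor-like polarizable continuum model of acetonitrile and of 21.4 kcal/mol in the SMD (solvation model based on density) continuum model of acetonitrile: the change of model shifts the barrier by -0.6 kcal/mol. With 384 steps of this class counted, the median shift of the barrier is -0.7 kcal/mol; eight of ten lie between -1.3 kcal/mol and -0.3 kcal/mol; this step is one of the counted; it lies within that span. If a further step of this class is in question, the estimate of the barrier in the SMD model of acetonitrile is the value in the conductor-like model of acetonitrile less 0.7 kcal/mol, in most cases within 0.6 kcal/mol (so far does the span reach from its median); such a margin leaves each model's own error aside; with 0.6 kcal/mol of margin on 0.7 kcal/mol, eight cases of ten share the sign of the shift, while its size runs from -1.3 kcal/mol to -0.3 kcal/mol. Taking this step as the case, 22.0 kcal/mol less 0.7 kcal/mol is 21.3 kcal/mol; in the SMD model of acetonitrile the calculation finds 21.4 kcal/mol; the gap, 0.1 kcal/mol, lies inside the margin; the barrier in the conductor-like model of acetonitrile, left as it is, lies 0.6 kcal/mol from the value computed in the SMD model of acetonitrile.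

How often such an estimate holds was counted on some computed cases of the class; for further cases it may hold less often.

On the same geometries the more reliable ωB97M-V/def2-TZVP puts this step's gas-phase barrier 8.1 kcal/mol higher than B3LYP-D3(BJ)/def2-SVP does.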